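Start with what you can read off the drawings. Here are the two dienes, `[CH2:4]=[CH:8][C:3](=[CH2:9])C` and `[CH2:4]=[CH:8][C:3](=[CH2:9])Cl`, and their common partner, `[CH2:2]=[CH:6]C(N)=O`. In the partner the amide group sits on C6, and C2 is a bare methylene end. In the diene C4 and C9 are the two methylene ends, and C3 carries the group that varies: methyl in one member, chloro in the other.

Which bonds must form? Two bonds form, C4-C2 and C9-C6, and a six-membered ring closes. C8-C3 rises to a double bond. C4-C8 drops to a single bond, C3-C9 drops to a single bond and C2-C6 drops to a single bond. And where does the varied group stand? On C3, which forms no new bond but sits right next to C9, the atom that bonds to the amide-bearing C6.

What should such a change do to the barrier? The forecaster reasoned that a methyl group would be a mild donor into the diene. It expected the inductive pull of chlorine to leave the diene less nucleophilic than in the methyl case. The forecaster argued that a partial charge developing at C3 would be better stabilized by methyl than by chlorine. The forecaster concluded that the methyl member would have the lower barrier, and it guessed a definite gap between the two.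

The level is ωB97M-V/def2-TZVP//B3LYP-D3(BJ)/def2-SVP in the gas phase and the energies are given in electronic energy, unless something else is named; a barrier is counted from the separated molecules. The blind forecast that the methyl member would have the lower barrier does not hold: the barrier in electronic energy above the separated molecules at ωB97M-V/def2-TZVP//B3LYP-D3(BJ)/def2-SVP in the gas phase for the chloro member, 16.8 kcal/mol, is lower than that for the methyl member, 18.4 kcal/mol. As for the size of the gap, the blind forecast of 1.5 kcal/mol for the gap by which the methyl member would lie below the other, both barriers taken in electronic energy above the separated molecules at ωB97M-V/def2-TZVP//B3LYP-D3(BJ)/def2-SVP in the gas phase, came out 3.1 kcal/mol too large. Read from one member to the other, the barrier in electronic energy above the separated molecules at ωB97M-V/def2-TZVP//B3LYP-D3(BJ)/def2-SVP in the gas phase of the chloro member lies 1.6 kcal/mol below that of the methyl member.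

What do the transition states look like, then? In each member the path is exo, with the amide carbonyl group s-cis to the C2-C6 double bond, and the reacting atoms form a ring of six atoms. The bond orders are of Wiberg's kind, in the IAO basis, at B3LYP-D3(BJ)/def2-SVP. Ask of C4-C2 and C9-C6 how far each has come in the methyl member and in the chloro member. The two members are about the same in the mean share of their change in bond order that the two forming bonds have made, the share of its change in bond order that C4-C2 has made, the share of its change in bond order that C9-C6 has made and the synchronicity, all at the transition state. And where on the path does the saddle point stand? The transition state is early in both members.

How does the step end? The reaction energy in electronic energy between the separate, relaxed molecules of the two sides at ωB97M-V/def2-TZVP//B3LYP-D3(BJ)/def2-SVP in the gas phase for the methyl member, -47.1 kcal/mol, and that for the chloro member, -48.1 kcal/mol, are about the same.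

And one last pair of barriers? The barrier in electronic energy above the separated molecules at B3LYP-D3(BJ)/def2-SVP in the gas phase for the methyl member, 11.8 kcal/mol, is higher than that for the chloro member, 10.7 kcal/mol.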